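`C[C:6]([N+](=O)[O-])=[CH2:3].O=[N+]([O-])c1cccc([C:5](=[O:8])[O:2][OH:10])c1>>C[C@@:6]1([N+](=O)[O-])[CH2:3][O:10]1.O=[N+]([O-])c1cccc([C:5]([OH:8])=[O:2])c1`

`C[C:6](C)=[CH2:3].O=[N+]([O-])c1cccc([C:5](=[O:8])[O:2][OH:10])c1>>C[C:6]1(C)[CH2:3][O:10]1.O=[N+]([O-])c1cccc([C:5]([OH:8])=[O:2])c1`

One class holds both reactions shown: taken from left to right as drawn, either one is an epoxidation of an alkene by a peracid (the Prilezhaev reaction).

The nitro member and the methyl member share one oxidant: a peracid whose benzene ring carries a nitro group and, meta to it, the peracid chain of C5, O2, O10 and H10, with O8 double-bonded to C5. Each left-hand side pairs this peracid with an alkene, its double bond joining the methylene carbon C3 to C6. Each right-hand side holds an epoxide, a three-membered ring of two carbons and one oxygen, beside a carboxylic acid on the same benzene ring.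

For both reactions, the epoxide ring is made up of C3, C6 and O10: C3-O10 and C6-O10 are new bonds, while O10-O2 and O10-H10 are gone. H10-O8 is a new bond on the acid. C3-C6 drops to a single bond, C5-O8 drops to a single bond, and O2-C5 rises to a double bond.

The one group that is changed stands on C6: a nitro group, bonded through its nitrogen, in the nitro member, and a methyl group in the methyl member. C6 is itself an atom whose bonds change. On the left-hand side the group sits on this alkene carbon, and on the right-hand side on the same carbon as a member of the epoxide ring.

Two reaction energies within 1.0 kcal/mol of each other are too close to call; otherwise the more negative one is named as the lower; a reaction energy is, for both members, the difference between the separate, relaxed molecules of the two sides, left-hand side subtracted from right-hand side; neither the kind of energy nor the medium changes: each number is an electronic reaction energy in the gas phase; the structures of reactants and products were optimised once, at B3LYP-D3(BJ)/def2-SVP, and both levels use them.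

The reaction energies at B3LYP-D3(BJ)/def2-SVP are -49.1 kcal/mol (the nitro member) and -50.9 kcal/mol (the methyl member); the methyl member's reaction energy is the lower of the two, by 1.8 kcal/mol.

For the reaction energy at ωB97M-V/def2-TZVP the calculation returns -51.1 kcal/mol for the nitro member and -52.7 kcal/mol for the methyl member, so that the methyl member lies 1.6 kcal/mol lower.

On paper, the methyl member's reaction forwards and the nitro member's backwards add up to an exchange, whose energy is the methyl member's reaction energy less the nitro member's.

As the level changes, the nitro member's reaction energy shifts by -2.0 kcal/mol, the methyl member's by -1.8 kcal/mol: the difference goes from -1.8 kcal/mol to -1.6 kcal/mol, a change of 0.2 kcal/mol.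

Within the class (756 counted pairs from 492 reactions), one reaction energy shifts by 1.8 kcal/mol and a pair's difference by 0.2 kcal/mol (median sizes); in eight pairs out of ten the difference changes by 0.5 kcal/mol at most; a lower member can be named at B3LYP-D3(BJ)/def2-SVP in 418 pairs: at ωB97M-V/def2-TZVP the same member is lower in 390, the other in none, and the call is too close in 28; the pairs counted for the class include this pair.

If a further pair from the class is to be judged, no correction is applied: the difference at B3LYP-D3(BJ)/def2-SVP is taken over at ωB97M-V/def2-TZVP, and eight times out of ten that misses by 0.5 kcal/mol or less; in 390 of the 418 ranked pairs the lower member stays the same; a difference changes by 0.2 kcal/mol in the median, a reaction energy on its own shifts by 1.8 kcal/mol: at least twice as much; what is measured is the change of level, not the error of either level.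

Carried over unchanged, this pair's difference would be off by 0.2 kcal/mol, within the 0.5 kcal/mol allowed; the methyl member stays the lower member, at B3LYP-D3(BJ)/def2-SVP and at ωB97M-V/def2-TZVP.

How often such an estimate holds was counted on some computed cases of the class; for further cases it may hold less often.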